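Let us start from what is drawn on the board: `C/[CH:8]=[CH:2]/[CH:5]=[CH2:4].Clc1ccccc1[CH:9]=[O:6]>>C[C@@H:8]1[CH:2]=[CH:5][CH2:4][C@@H:9](c2ccccc2Cl)[O:6]1`. The diene `[CH2:4]=[CH:5]/[CH:2]=[CH:8]/C` has a methylene end at C4 and a methyl group on C8. In the 2-chlorophenyl member the partner is the aldehyde `[O:6]=[CH:9]c1ccccc1Cl`, with the aryl ring on C9 and O6 as the carbonyl oxygen. In the cyclobutyl member the partner is the aldehyde `[O:6]=[CH:9]C1CCC1`, with the cyclobutyl group on C9. The diene stays as it is. The bonds to form are C4-C9 and C8-O6, while C9-O6, C2-C8 and C4-C5 each drop to a single bond and C5-C2 rises to a double bond. The one change sits directly on C9, an atom that gains a bond.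

What does that swap do to the barrier? The forecaster reasoned that the aryl ring would lower the carbonyl's empty orbital and that the chlorine would withdraw electron density from C9. The cyclobutyl group was expected to donate weakly and to offer no delocalization of charge. The forecaster concluded that the 2-chlorophenyl aldehyde would have the lower barrier, and it guessed a size for the gap.

Unless something else is named, an energy here is an electronic energy at ωB97M-V/def2-TZVP on geometries from B3LYP-D3(BJ)/def2-SVP in the gas phase and a barrier is counted from the separated molecules. The members are compared by their exo transition states, and the endo ones are left out. The blind forecast that the 2-chlorophenyl member would have the lower barrier holds: the barrier in electronic energy above the separated molecules at ωB97M-V/def2-TZVP//B3LYP-D3(BJ)/def2-SVP in the gas phase for the 2-chlorophenyl member, 22.0 kcal/mol, is lower than that for the cyclobutyl member, 23.2 kcal/mol. On the size of the gap, the blind forecast of 2.5 kcal/mol for the gap by which the 2-chlorophenyl member would lie below the other, both barriers taken in electronic energy above the separated molecules at ωB97M-V/def2-TZVP//B3LYP-D3(BJ)/def2-SVP in the gas phase, came out 1.3 kcal/mol too large, which counts as a hit. Going from one member to the other, the barrier in electronic energy above the separated molecules at ωB97M-V/def2-TZVP//B3LYP-D3(BJ)/def2-SVP in the gas phase of the cyclobutyl member lies 1.2 kcal/mol above that of the 2-chlorophenyl member.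

Now we turn to the two transition states. The varied group stands on C9. The next bond to ask about is C4-C9, and C4-C9 at the transition state of the cyclobutyl member, 2.04 Å, is shorter than that bond at the transition state of the 2-chlorophenyl member, 2.09 Å. Crossing to the oxygen end of the carbonyl, we find that C8-O6 at the transition state of the cyclobutyl member, 2.05 Å, is longer than that bond at the transition state of the 2-chlorophenyl member, 1.99 Å.

We also want to know how far the bonds have come, and for that the bond orders are of Wiberg's kind, in the IAO basis, at B3LYP-D3(BJ)/def2-SVP. Taking the forming bonds as a pair, the mean share of their change in bond order that the two forming bonds have made at the transition state of the 2-chlorophenyl member, 43%, and that at the transition state of the cyclobutyl member, 41%, are about the same. On how evenly the two of them change, the synchronicity at the transition state of the cyclobutyl member, 0.84, is smaller than that at the transition state of the 2-chlorophenyl member, 0.92. As for the position along the path, the transition state is central in both members.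

The step ends at `C[C@@H]1C=CC[C@@H](c2ccccc2Cl)O1` and `C[C@@H]1C=CC[C@@H](C2CCC2)O1`, and here the reaction energy in electronic energy between the separate, relaxed molecules of the two sides at ωB97M-V/def2-TZVP//B3LYP-D3(BJ)/def2-SVP in the gas phase for the cyclobutyl member, -28.1 kcal/mol, is lower than that for the 2-chlorophenyl member, -26.8 kcal/mol. For one further look at the barriers, the barrier in electronic energy above the separated molecules at B3LYP-D3(BJ)/def2-SVP in the gas phase for the 2-chlorophenyl member, 17.1 kcal/mol, is lower than that for the cyclobutyl member, 18.6 kcal/mol.

Which distance at the transition state goes with the barrier in this pair?

In this pair the lower barrier in electronic energy above the separated molecules at ωB97M-V/def2-TZVP//B3LYP-D3(BJ)/def2-SVP in the gas phase goes with the shorter C8-O6 distance at the transition state.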